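For the step `N#CC/C=[C:6]1/[CH2:5][C:4](=O)[O:2]1>>N#CCC=[C:6]=[O:2].O=[C:4]=[CH2:5]`, how far along its path does the saddle point lie, and where does that put the step among the steps of its class?

Two bonds have to break, C5-C6 and C4-O2, and the bonds to be made grow out of bonds already present: C5-C4 rises to a double bond and O2-C6 rises to a double bond. As drawn, from left to right, this step is a [2+2] cycloreversion of a 4-alkylidene beta-lactone to two ketenes.

The reactant, `N#CC/C=[C:6]1/[CH2:5][C:4](=O)[O:2]1`, has a four-membered ring. Going round that ring, C6 is bonded to C5, C5 to C4, C4 to O2, and O2 back to C6. C4 is the carbonyl carbon of the lactone: it carries a doubly bonded oxygen outside the ring and a single bond to the ring oxygen O2. C5 is a ring methylene between C4 and C6, and it bears two hydrogens. O2 bears no other group; it is bonded to C4 and also to C6, an alkene carbon, so it is the oxygen of an enol ester. C6 carries the exocyclic carbon-carbon double bond. The outer carbon of that double bond has one hydrogen and a cyanomethyl group. The cyano group stands on a methylene, that methylene stands on the outer alkene carbon, and that carbon stands on C6, which places the cyano group on none of the reacting atoms.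

C5-C6 and C4-O2 are opposite sides of the ring, so breaking them leaves two molecules, one holding C4 and C5, the other holding C6 and O2. The first is the unsubstituted ketene `[CH2:5]=[C:4]=O`: C5 is its methylene end and C4 its central carbon, which keeps the carbonyl oxygen it had in the reactant. The second is the ketene `N#CCC=[C:6]=[O:2]`: C6 is its central carbon, O2 is its oxygen, and the outer alkene carbon, with its hydrogen and cyanomethyl group, is its substituted end. In each product the central carbon carries two double bonds, one to oxygen and one to carbon.

How far a bond has come means the share that it has made of its change in Wiberg bond order between the path's two ends; energies are electronic, at B3LYP-D3(BJ)/def2-SVP, in the gas phase, counted from the minimum at the reactant end of the path. This step's barrier is 46.0 kcal/mol and its reaction energy +26.9 kcal/mol. At the saddle point C5-C6 measures 1.63 Å (bond order 0.74) and C4-O2 measures 2.41 Å (bond order 0.15). There the two breaking bonds have come 56% of their way on the mean; in its class, 53 steps computed alike, the median is 57% and eight of ten lie between 54% and 62%: this step lies inside that span. Cut in two at their median reaction energy, +24.5 kcal/mol, these steps part so: the less uphill half has its saddle points at a median of 60%, the other half at 56%: in this class the bonds have come further at the saddle points of the less uphill steps; this step is of the more uphill half. Taken class by class, 154 classes computed alike: the classes' saddle points lie at a median of 26% in the third with the most downhill median reaction energies (-108.0 kcal/mol to -35.0 kcal/mol), 39% in the middle third, 51% in the third at the uphill end (-10.0 kcal/mol to +38.3 kcal/mol); this step's class, at +24.5 kcal/mol, belongs to the last third; for related steps textbooks know this direction, the more downhill the earlier the saddle point, as the Hammond postulate; inside this step's own class, as said, the halves do not show it. Of every 100 steps of this step's class 0 have the bond in C5-C6's place further along at the saddle point, 98 the one in C4-O2's place, and in 2 the two are level or no call can be made; in this step C4-O2 is the further along. A next step of this step's class has 5 points to allow for around the class's median: eight of ten or more of its steps keep within that.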